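The forecaster could see the drawn structures and the bonds that change, and it could see no number from the calculation. It had no energy, no length and no bond order to lean on. The step as drawn is `CC(=O)[CH:7]=[N+:6]=[N-:3].C[C:8]#[C:4]c1ccoc1>>CC(=O)[C@@H:7]1[N:6]=[N:3][C:8](C)=[C:4]1c1ccoc1`. The step drawn here, read from left to right, is a 1,3-dipolar cycloaddition of a diazo compound to an alkyne. Partner A is `CC(=O)[CH:7]=[N+:6]=[N-:3]`, which bears N3, N6 and C7, and partner B is `C[C:8]#[C:4]c1ccoc1`, which bears C4 and C8.

Reading the drawing, C7 carries the acetyl group, C8 carries a methyl group and C4 carries the furan ring. Two bonds form, C7-C4 and N3-C8, so a ring of five atoms closes, with N6 and N3 joined by a double bond in it. C7-N6 drops to a single bond, and the triple bond between C4 and C8 becomes a double bond.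

The forecaster reasoned that the acetyl group pulls electron density from C7. It mistakenly concluded that C7 should be the electrophilic end of the diazo compound and N3 the nucleophilic end, whereas in a diazo compound the nucleophilic end is the carbon. The forecaster thought that the furan ring should push density toward C4 (probably wrongly, as a donor ring mainly enriches the far carbon, C8), and from these premises it argued that the electronic mismatch should be strongest between C7 and C4. From there it expected C7-C4 to be the shorter of the two forming bonds at the saddle point and N3-C8 the longer. The forecaster judged an alkyne a more reluctant partner than an alkene, and it reasoned its way from there to a figure for the barrier above the complex of the two partners. The forecaster reasoned that the step should be strongly exothermic and that bond formation should still be incomplete at the saddle point, so it concluded that the transition state should be early.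

Now the structure itself. The calculation locates a saddle point with a single imaginary frequency of 447i cm-1. Of the stretching of the two forming bonds in the imaginary mode, C7-C4 makes up 52%. Start with the carbon-carbon contact, where the optimised structure has C7-C4 measuring 2.33 Å at the transition state. The forecast of 2.25 Å for C7-C4 was 0.08 Å too short, which counts as a hit. On the nitrogen-carbon side the saddle point shows N3-C8 measuring 2.14 Å. The forecast of 2.55 Å for N3-C8 was 0.41 Å too long. For scale, the ring itself has C7-C4 measuring 1.51 Å at the product end of the path and N3-C8 measuring 1.42 Å.

How far have the bonds come by the saddle point? By bond order is meant the Wiberg bond order in the IAO basis, by charge the IAO charge, at B3LYP-D3(BJ)/def2-SVP. The two new bonds show C7-C4 with a bond order of 0.26 at the transition state and N3-C8 with a bond order of 0.34. Among the bonds already drawn the structure has C7-N6 with a bond order of 1.26, C4-C8 with a bond order of 2.39 and N6-N3 with a bond order of 2.25. C7-C4 stands at 27% of its change in bond order, and N3-C8 stands at 30% of its change in bond order. On average the two forming bonds stand at 28% of their change in bond order. The blind forecast that the transition state would be early holds: this is an early transition state. Along the path the bonds change in one stage, with a synchronicity of 0.94 at the transition state.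

Energies come in here. The level is ωB97M-V/def2-TZVP//B3LYP-D3(BJ)/def2-SVP in the gas phase, the energies are given in electronic energy and a barrier is counted from the complex of the two partners, unless something else is named. For the whole step the calculation has a reaction energy of -44.3 kcal/mol at ωB97M-V/def2-TZVP//B3LYP-D3(BJ)/def2-SVP in the gas phase, in electronic energy, between the minima at the two ends of the path. Now the frontier orbitals of the two partners. The gap from the HOMO of partner B to the LUMO of partner A at B3LYP-D3(BJ)/def2-SVP, 3.9 eV, is smaller than the gap from the HOMO of partner A to the LUMO of partner B at B3LYP-D3(BJ)/def2-SVP, 6.6 eV. Bending each partner into its saddle-point shape has a price. The electronic distortion energy of partner B at B3LYP-D3(BJ)/def2-SVP in the gas phase, 13.2 kcal/mol, is smaller than that of partner A, 22.6 kcal/mol. Against that price stands an electronic interaction energy of -18.5 kcal/mol between the two distorted partners at the transition state at B3LYP-D3(BJ)/def2-SVP in the gas phase.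

That leaves the climb itself. Level after level on the same structures (the saddle point and the minima on both sides, from B3LYP-D3(BJ)/def2-SVP), the barrier in electronic energy above the complex of the two partners in the gas phase reads 25.6 kcal/mol at B3LYP-D3(BJ)/def2-SVP, 24.7 kcal/mol at PBE0-D3(BJ)/def2-SVP, 28.7 kcal/mol at ωB97X-D/6-311+G(d,p), 28.5 kcal/mol at ωB97X-D/def2-SVP and 27.3 kcal/mol at ωB97M-V/def2-TZVP. The blind forecast of 22.0 kcal/mol for the barrier in electronic energy above the complex of the two partners at ωB97M-V/def2-TZVP//B3LYP-D3(BJ)/def2-SVP in the gas phase was 5.3 kcal/mol too low.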